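`COC[N+:3](=[CH2:7])[CH-:9]/[C:6](C)=[C:1](/C)[CH3:5]`

H5-C7 has to form and H5-C5 has to break in `COC[N+:3](=[CH2:7])[CH-:9]/[C:6](C)=[C:1](/C)[CH3:5]>>COC[N:3]([CH3:7])/[CH:9]=[C:6](/C)[C:1](C)=[CH2:5]`. The step drawn here, read from left to right, is a [1,6] shift of hydrogen from a methyl group, cis to the dipole on the far carbon of the vinyl group, to the methylene end of a vinyl azomethine ylide, giving an N-methyl-1-aminodiene.

I read the atoms. C5 is a methyl carbon on C1, and it holds H5 at the start. C7 is the methylene end on N3, and it holds the former H5 at the end. H5 has to pass from one carbon to the other. The rest of the chain has to answer that. On the left, C1 and C6 share a double bond, and N3 and C7 share another. N3 carries a formal positive charge and C9 a formal negative one. On the right, both formal charges are gone. C1-C5 rises to a double bond. C6-C9 rises to a double bond. C1-C6 drops to a single bond. N3-C7 drops to a single bond. That is the drawing, and I commit to it.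

Now the energy. The saddle point and the minima on both sides were optimised at B3LYP-D3(BJ)/def2-SVP. Every other level here is a single point on those geometries. So I have questions. What does each of those other levels do to the barrier? In which direction, and by how much? What height does each level then give? And what reaction energy stands beside each barrier?

I fix the convention now: what follows is electronic energy at B3LYP-D3(BJ)/def2-SVP in the gas phase, with each barrier counted from the reactant at its lowest located minimum, wherever nothing else is named.

I take the shifts ahead of the barriers, level by level. I begin with the opening single point. In electronic energy in the gas phase, the change from B3LYP-D3(BJ)/def2-SVP to B3LYP/6-31G(d)//B3LYP-D3(BJ)/def2-SVP moves the barrier, counted from the reactant at its lowest located minimum, by 0.5 kcal/mol: the two values count as about the same. I note that and go on to the second single point. In electronic energy in the gas phase, the change from B3LYP-D3(BJ)/def2-SVP to M06-2X/6-311+G(d,p)//B3LYP-D3(BJ)/def2-SVP raises the barrier, counted from the reactant at its lowest located minimum, by 2.8 kcal/mol. I write that down too. The third single point remains. In electronic energy in the gas phase, the change from B3LYP-D3(BJ)/def2-SVP to ωB97X-D/def2-TZVP//B3LYP-D3(BJ)/def2-SVP raises the barrier, counted from the reactant at its lowest located minimum, by 2.3 kcal/mol.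

Now the barriers themselves, in the same order, with the geometry's own level at the head of the list. The calculation has a barrier of 2.8 kcal/mol above the reactant at its lowest located minimum, in electronic energy at B3LYP-D3(BJ)/def2-SVP in the gas phase. For the opening single point I have a barrier of 3.3 kcal/mol above the reactant at its lowest located minimum, in electronic energy at B3LYP/6-31G(d)//B3LYP-D3(BJ)/def2-SVP in the gas phase. The second single point brings a barrier of 5.6 kcal/mol above the reactant at its lowest located minimum, in electronic energy at M06-2X/6-311+G(d,p)//B3LYP-D3(BJ)/def2-SVP in the gas phase. The third single point gives a barrier of 5.1 kcal/mol above the reactant at its lowest located minimum, in electronic energy at ωB97X-D/def2-TZVP//B3LYP-D3(BJ)/def2-SVP in the gas phase.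

One question is left: what separates the two ends of the path? I keep the same order of levels. I begin with a reaction energy that comes to -24.8 kcal/mol between the reactant and the product, each at its lowest located minimum, in electronic energy at B3LYP-D3(BJ)/def2-SVP in the gas phase. Then comes a reaction energy that comes to -26.2 kcal/mol between the reactant and the product, each at its lowest located minimum, in electronic energy at B3LYP/6-31G(d)//B3LYP-D3(BJ)/def2-SVP in the gas phase. Next I write down a reaction energy that comes to -27.8 kcal/mol between the reactant and the product, each at its lowest located minimum, in electronic energy at M06-2X/6-311+G(d,p)//B3LYP-D3(BJ)/def2-SVP in the gas phase. My list closes with a reaction energy that comes to -27.9 kcal/mol between the reactant and the product, each at its lowest located minimum, in electronic energy at ωB97X-D/def2-TZVP//B3LYP-D3(BJ)/def2-SVP in the gas phase.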